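`c1ccc(C/[N:3]=[CH:8]/[CH:7]=[CH:5]\[CH3:2])cc1`

The bond to be made is H2-N3 and the bond to be broken is H2-C2, in the reaction `c1ccc(C/[N:3]=[CH:8]/[CH:7]=[CH:5]\[CH3:2])cc1>>c1ccc(C[NH:3]/[CH:8]=[CH:7]\[CH:5]=[CH2:2])cc1`. As drawn, from left to right, this step is a [1,5] sigmatropic shift of hydrogen from a methyl group, cis to the imine carbon and facing the lone pair of nitrogen, to the nitrogen of a 1-azadiene, giving a dienamine. The reactant is an imine built on a four-carbon chain, with a benzyl group on nitrogen. N3 carries that benzyl group and is joined by a double bond to C8. C8 bears one hydrogen and is joined by a single bond to C7. C7 and C5 each bear one hydrogen and share a carbon-carbon double bond. C5 carries the methyl carbon C2, which holds H2 and two other hydrogens. H2 passes from one end of the chain of N3, C8, C7, C5 and C2 to the other. Along that chain, C2-C5 rises to a double bond, C7-C8 rises to a double bond, C5-C7 drops to a single bond, and C8-N3 drops to a single bond. The product is a secondary amine, with the former H2 now on N3, and C2 is a terminal methylene carbon. Geometries from B3LYP-D3(BJ)/def2-SVP; on them electronic energies in the gas phase, barriers from the reactant at its lowest located minimum. At M06-2X/def2-TZVP this step's barrier is 30.4 kcal/mol, at ωB97M-V/def2-TZVP 30.8 kcal/mol: a move by +0.4 kcal/mol. Computed alike, 193 steps of its class show a median move of +0.5 kcal/mol; between +0.2 kcal/mol and +0.8 kcal/mol fall eight of ten moves: this step lies inside that span. Take the barrier at M06-2X/def2-TZVP of a next step computed alike and add the median of its class; the barrier at ωB97M-V/def2-TZVP should lie within 0.3 kcal/mol of that: no fewer than eight of ten counted steps lay within the allowance. Taken as it is, this step's barrier at M06-2X/def2-TZVP misses the one at ωB97M-V/def2-TZVP by 0.4 kcal/mol; counting the median in, the sum is 30.9 kcal/mol, the distance 0.1 kcal/mol: within the allowance. This step is itself among the 193 steps counted.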